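Student: From the drawings alone, how high would you put the barrier for this shift, and what does the calculation say to that?

Let us begin with what the forecaster had on the table. It saw the reactant `[H]\N=[CH:7]/[C:4](=N/[H])[C:2](/O)=[CH:9]/C`, the product `[H]/N=[CH:7]\[CH:9](C)[C:2](O)=[C:4]=N`, and the bonds that change. It saw no energy, no length and no bond order from the calculation. The drawings themselves say this much: C7, the carbon of the iminomethyl group, is bonded to C4 in the reactant and to C9 in the product. C4-C7 breaks and C7-C9 forms. C2 sits between C4 and C9 and carries the hydroxyl group on both sides of the arrow. C9 carries the methyl group. The reacting atoms C7, C4, C2 and C9 make up a ring of four atoms at the transition state.

Now the reasoning. The forecaster pictured the migrating carbon sliding between the two ends of a three-carbon unit, with weak bonding at the top of the path. It reasoned that the imine nitrogen next to C7 would take up some of the unpairing there, and that the new cumulated unit at C4 would stabilise the other end. The forecaster thought that cleaving a carbon-carbon single bond with only weak compensation from the incoming bond should still be costly, and its barrier was guessed from that. The forecaster judged the product to be no great gain over the reactant, so the saddle point was expected near the middle of the path. Both partial bonds should then be long, and the breaking bond was expected to be slightly shorter than the forming one.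

Then the calculation, starting with geometry. The migrating carbon begins with C4-C7 at 1.50 Å at the reactant end of the path. At the saddle point the optimised structure has C7-C9 at 1.95 Å at the transition state. The forecast of 2.25 Å for C7-C9 was 0.30 Å too long. The bond to the old partner stands with C4-C7 at 2.02 Å. On this second distance, the forecast of 2.15 Å for C4-C7 was 0.13 Å too long, which counts as a hit. The guess that the breaking bond would be slightly shorter than the forming one did not hold: C4-C7 is the longer of the two.

How far have the two bonds come at that point? A word on terms is needed here: by bond order is meant the Wiberg bond order in the IAO basis, by charge the IAO charge, at B3LYP-D3(BJ)/def2-SVP. For the new bond, C7-C9 has made 47% of its change in bond order at the transition state, and for the old one, C4-C7 has made 64% of its change in bond order. Put into one figure, on average the two forming and breaking bonds stand at 56% of their change in bond order. As to where the saddle point lies along the path, the blind forecast that the transition state would be central holds: the transition state is central.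

That leaves your question about the height. One convention beforehand: energies are given in electronic energy at ωB97M-V/def2-TZVP//B3LYP-D3(BJ)/def2-SVP in the gas phase, unless something else is named, and a barrier is counted from the minimum at the reactant end of the path. The end points of the path are separated by a reaction energy in electronic energy between the minima at the two ends of the path at ωB97M-V/def2-TZVP//B3LYP-D3(BJ)/def2-SVP in the gas phase that comes to 18.3 kcal/mol. For the climb itself the calculation finds a barrier of 90.8 kcal/mol in electronic energy above the minimum at the reactant end of the path at ωB97M-V/def2-TZVP//B3LYP-D3(BJ)/def2-SVP in the gas phase. Against that figure, the blind forecast of 45.0 kcal/mol for the barrier in electronic energy above the minimum at the reactant end of the path at ωB97M-V/def2-TZVP//B3LYP-D3(BJ)/def2-SVP in the gas phase was 45.8 kcal/mol too low.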